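`C[C@@:1]12[N:3]=[N:6][C@@H:8]([N:9]=[N:7]1)[C:5](C)=[CH:4]2>>C[c:1]1[n:3][n:6][cH:8][c:5](C)[cH:4]1.[N:9]#[N:7]`

`CCOC1=[CH:4][C@:1]2(C)[N:3]=[N:6][C@H:8]1[N:9]=[N:7]2>>CCOc1[cH:8][n:6][n:3][c:1](C)[cH:4]1.[N:9]#[N:7]`

The pair shown is made of two reactions of a single class: from left to right as drawn, a retro-Diels-Alder loss of dinitrogen from the bicyclic adduct of an azine and an alkyne each time.

The methyl member and the ethoxy member share one skeleton. On the left-hand side of each stands a single bicyclic molecule whose bridgeheads, C1 and C8, are joined by three bridges of two atoms: the doubly bonded pair N3 and N6, the doubly bonded pair N7 and N9, and the doubly bonded pair C4 and C5. On the right-hand side of each stand two molecules: dinitrogen, made of N7 and N9, and a six-membered ring of C1, N3, N6, C8, C5 and C4. Two bonds are gone: C1-N7 breaks and N9-C8 breaks. No bond joins two atoms that are unbonded on the left-hand side. N7-N9 rises to a triple bond; C1-N3, C1-C4 and C8-N6 gain double-bond character in the ring; N6-N3 gives up its double-bond character. The one group that is changed stands on C5: a methyl group in the methyl member, an ethoxy group, bound through its oxygen, in the ethoxy member. On the left-hand side C5 is bonded to C8, which gives up its bond to N9, and C4 stands between C5 and C1. On the right-hand side the group is on the ring atom C5, between C8 and C4.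

Structures are not part of the comparison: reactants and products are those of B3LYP-D3(BJ)/def2-SVP, and so are the harmonic frequencies; a difference of 1.0 kcal/mol or less is too close to call; above that, the lower reaction energy is the more negative or less positive one; what is compared throughout is the reaction energy at B3LYP-D3(BJ)/def2-SVP in the gas phase; either member's reaction energy is a difference between the separate, relaxed molecules of the two sides: right-hand side less left-hand side; free energy is meant at 298.15 K, with each molecule as an ideal gas at 1 atm; where one molecule becomes two, vibration is traded for the free motion of a further molecule, and the entropy so gained puts the reaction energy in free energy below the electronic one.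

Taken in electronic energy, the reaction energy is -59.3 kcal/mol in the methyl member's case and -61.8 kcal/mol in the ethoxy member's; the difference comes to 2.5 kcal/mol, and the lower value belongs to the ethoxy member.

In free energy the methyl member shows a reaction energy of -73.6 kcal/mol, the ethoxy member one of -75.5 kcal/mol; the two differ by 1.9 kcal/mol, with the ethoxy member the lower.

The difference, the ethoxy member's reaction energy less the methyl member's, is itself a reaction energy: that of a formal exchange, the ethoxy member's reaction run forwards and the methyl member's run backwards.

On going from electronic energy to free energy the reaction energy of the methyl member shifts by -14.3 kcal/mol, the one of the ethoxy member by -13.7 kcal/mol; the difference between the two changes by 0.6 kcal/mol, from -2.5 kcal/mol to -1.9 kcal/mol.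

In this class, where 48 pairs of 35 reactions are counted, the median sizes are 13.4 kcal/mol for the shift of a reaction energy and 0.2 kcal/mol for the change of a difference; in eight pairs out of ten the change stays at 0.7 kcal/mol or less; ranking is possible in electronic energy for 26 pairs: in free energy the ranking comes out the same in 26, opposite in none, too close to call in none; this pair was itself counted.

Given a further pair from this class, take the difference in free energy to be its value in electronic energy: within 0.7 kcal/mol of that value eight times out of ten; the lower member stays the lower in 26 of 26 pairs that can be ranked; single reaction energies are shifted at least twice as much, 13.4 kcal/mol against 0.2 kcal/mol in the median; the counts compare one setting with the other and give no verdict on the harmonic treatment.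

This pair: a change of 0.6 kcal/mol in the difference, within the 0.7 kcal/mol that covers eight pairs in ten; and the ethoxy member keeps the lower reaction energy from electronic energy to free energy.

How often such an estimate holds was counted on some computed cases of the class; for further cases it may hold less often.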